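`C[C:2]1=[CH:8][C@@H:7](F)[O:3]1>>C[C:2](/[CH:8]=[CH:7]\F)=[O:3]`

`C[C:2]1=[CH:8][C@H:7](Br)[O:3]1>>C[C:2](/[CH:8]=[CH:7]\Br)=[O:3]`

Each of the two reactions drawn here, read from left to right, is a four-electron ring opening of a 2H-oxete.

Both the fluoro member and the bromo member start from the same kind of four-membered ring, built from O3, C2, C8 and C7, with a methyl group on C2 and a double bond between C2 and C8. In both reactions, O3-C7 breaks and the ring opens. C2-C8 drops to a single bond. O3-C2 rises to a double bond, and C8-C7 rises to a double bond as well. The one group that changes sits on C7: fluorine in the fluoro member, bromine in the bromo member. C7 is one end of the bond that breaks, so the changed group stands directly on a reacting atom and stays there. Each product is an open-chain methyl ketone, with C2 as the carbonyl carbon and O3 as its oxygen, and with the halogen on the alkene carbon C7.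

The geometries come from the gas phase for both media; at 1.0 kcal/mol or less a gap counts as too close to call; the zero of both barriers is the reactant at its lowest located minimum; all barriers here are electronic energies from one level, B3LYP-D3(BJ)/def2-SVP.

The barriers in the gas phase are 30.7 kcal/mol for the fluoro member and 31.2 kcal/mol for the bromo member; the gap, 0.5 kcal/mol, is too close to call.

In a conductor-like polarizable continuum model of acetonitrile, the fluoro member has a barrier of 29.3 kcal/mol and the bromo member one of 30.4 kcal/mol; the gap is 1.1 kcal/mol, and the lower barrier is the fluoro member's.

The fluoro member's barrier moves by -1.4 kcal/mol from the gas phase to the conductor-like model of acetonitrile, the bromo member's by -0.8 kcal/mol; the gap, the bromo member's barrier less the fluoro member's, goes from +0.5 kcal/mol to +1.1 kcal/mol: a move of 0.6 kcal/mol.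

With 368 pairs of 264 reactions of this class counted, 1.8 kcal/mol is the median size of a barrier's move and 0.4 kcal/mol that of a gap's; eight of ten gaps move by 0.9 kcal/mol or less; of the 296 pairs whose gap is called in the gas phase, the order is kept in the conductor-like model of acetonitrile by 287, turned round by none and too close to call for 9; this pair is one of those counted.

For a further pair of this class, carry the gap over from the gas phase to the conductor-like model of acetonitrile unchanged and allow 0.9 kcal/mol, which covers eight cases of ten; a barrier by itself moves by 1.8 kcal/mol in the median, at least twice as far as a gap (0.4 kcal/mol); how true the continuum model is lies outside these numbers.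

For this pair the gap's move is 0.6 kcal/mol: within the 0.9 kcal/mol of eight in ten; in the gas phase the two are too close to call; in the conductor-like model of acetonitrile the fluoro member has the lower barrier.

How often such an estimate holds was counted on some computed cases of the class; for further cases it may hold less often.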